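Before any energy, what can be read from the drawing? The reaction as drawn is `COC(=O)C[C:9]1=[C:3](C)[CH2:7][N:4]=[N:2][CH2:1]1>>COC(=O)C[C:9]([C:3](C)=[CH2:7])=[CH2:1].[N:4]#[N:2]`. The drawn ring has six atoms. C3 carries a methyl group, and C9 carries a methylene that leads to the ester group. C7 and C1 are plain ring methylene carbons: C7 stands between C3 and N4, and C1 stands between C9 and N2.

What has to change across the arrow? C7-N4 and C1-N2 break, and C3-C9 drops to a single bond. C7-C3 and C9-C1 each rise to a double bond, while N2-N4 rises to a triple bond and N2 and N4 leave as dinitrogen. As drawn, from left to right, this step is a retro-Diels-Alder loss of dinitrogen from a 3,6-dihydropyridazine to a diene.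

The saddle point and the minima on both sides were optimised at B3LYP-D3(BJ)/def2-SVP, and every other level here is a single point on those structures. Two things then need asking. How high is the barrier for this step, and how much does that number depend on the level used to evaluate it? Barriers are counted from the reactant at its lowest located minimum; unless something else is named they are given in electronic energy, in the gas phase, at B3LYP-D3(BJ)/def2-SVP.

The shifts come before the barriers themselves. What happens if the basis set stays the same and the method changes? In electronic energy in the gas phase, the change from B3LYP-D3(BJ)/def2-SVP to B3LYP/def2-SVP//B3LYP-D3(BJ)/def2-SVP moves the barrier, counted from the reactant at its lowest located minimum, by 0.5 kcal/mol, which counts as about the same. What happens if the basis set is the part that changes? In electronic energy in the gas phase, the change from B3LYP-D3(BJ)/def2-SVP to B3LYP-D3(BJ)/6-31G(d)//B3LYP-D3(BJ)/def2-SVP lowers the barrier, counted from the reactant at its lowest located minimum, by 1.1 kcal/mol. And what of a level that differs in both method and basis set? In electronic energy in the gas phase, the change from B3LYP-D3(BJ)/def2-SVP to ωB97M-V/def2-TZVP//B3LYP-D3(BJ)/def2-SVP raises the barrier, counted from the reactant at its lowest located minimum, by 3.1 kcal/mol.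

A shift alone gives no height, and a sceptic wants each height stated, in the same order. Keeping the structures of the saddle point and of the minima on both sides as B3LYP-D3(BJ)/def2-SVP gave them, the barrier in electronic energy above the reactant at its lowest located minimum in the gas phase is 12.1 kcal/mol at B3LYP-D3(BJ)/def2-SVP, 12.7 kcal/mol at B3LYP/def2-SVP, 11.1 kcal/mol at B3LYP-D3(BJ)/6-31G(d) and 15.3 kcal/mol at ωB97M-V/def2-TZVP.

Now the reaction energy, which compares the two ends of the step, again in that order. The calculation gives a -29.5 kcal/mol reaction energy in electronic energy between the separate, relaxed molecules of the two sides at B3LYP-D3(BJ)/def2-SVP in the gas phase. Next comes a -32.4 kcal/mol reaction energy in electronic energy between the separate, relaxed molecules of the two sides at B3LYP/def2-SVP//B3LYP-D3(BJ)/def2-SVP in the gas phase. After that stands a -28.5 kcal/mol reaction energy in electronic energy between the separate, relaxed molecules of the two sides at B3LYP-D3(BJ)/6-31G(d)//B3LYP-D3(BJ)/def2-SVP in the gas phase. The series closes with a -35.2 kcal/mol reaction energy in electronic energy between the separate, relaxed molecules of the two sides at ωB97M-V/def2-TZVP//B3LYP-D3(BJ)/def2-SVP in the gas phase.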